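Which way round does the ring close when `COC(=O)CC#[N+][S-]` meets `C#Cc1ccncc1`?

Let us begin with what the drawings tell us, and put the labels on. In `COC(=O)C[C:7]#[N+:3][S-:2]` the chain of reacting atoms runs C7, N3, S2. C7 carries a methylene group, and that methylene group carries the ester group. S2 sits at the other end of the chain and carries nothing at all. In `c1cc([C:1]#[CH:6])ccn1` the triple bond joins C1 and C6. C1 carries the pyridine ring, and C6 carries a single hydrogen. So each molecule offers two different ends, and the ends can be paired in two ways.

Take the first pairing, the substituted carbon at sulfur path. C7-C6 forms and S2-C1 forms, which gives `COC(=O)Cc1cc(-c2ccncc2)sn1`; with labels the change is `COC(=O)C[C:7]#[N+:3][S-:2].c1cc([C:1]#[CH:6])ccn1>>COC(=O)C[c:7]1[n:3][s:2][c:1](-c2ccncc2)[cH:6]1`. In this product the pyridine ring stands on C1 right beside S2, and C6 with its hydrogen lies between C1 and C7. The second pairing is the substituted carbon at carbon path. C7-C1 forms and S2-C6 forms, which gives `COC(=O)Cc1nscc1-c1ccncc1`, or with labels `COC(=O)C[C:7]#[N+:3][S-:2].c1cc([C:1]#[CH:6])ccn1>>COC(=O)C[c:7]1[n:3][s:2][cH:6][c:1]1-c1ccncc1`. Here the pyridine ring on C1 lies next to C7 and its methylene group, and C6 with its hydrogen is bonded to S2. Each product holds a five-membered ring of three carbons, one nitrogen and one sulfur. The two products are built from the same atoms, and N3 ends up between C7 and S2 in both.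

So what might one guess with no calculation at hand? The forecaster reasoned that the main interaction would be donation from S2 into the alkyne. It thought that the bigger orbital lobes would line up when S2 met C1 and C7 met C6, which is probably mistaken, since the alkyne's accepting orbital should have its bigger lobe on C6. It thought that the pyridine ring would help at C1 during the approach. The forecaster argued that the pyridine ring would get in the way of the methylene group on C7 in the second pairing. In the first pairing that ring would be expected to stay clear of that group. The forecaster judged that the pyridine ring would polarize the alkyne only weakly, and it reasoned that the two paths would otherwise be alike. The forecaster expected that the first pairing would have the lower barrier, and it expected that a definite gap would separate the two.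

Energies are given in electronic energy at ωB97M-V/def2-TZVP//B3LYP-D3(BJ)/def2-SVP in the gas phase, unless something else is named, and a barrier is counted from the separated molecules. The blind forecast that the substituted carbon at sulfur path would have the lower barrier does not hold: the barrier in electronic energy above the separated molecules at ωB97M-V/def2-TZVP//B3LYP-D3(BJ)/def2-SVP in the gas phase on the substituted carbon at carbon path, 6.5 kcal/mol, is lower than that on the substituted carbon at sulfur path, 9.6 kcal/mol. On the margin between the two, the blind forecast of 3.0 kcal/mol for the gap by which the substituted carbon at sulfur path would lie below the other, both barriers taken in electronic energy above the separated molecules at ωB97M-V/def2-TZVP//B3LYP-D3(BJ)/def2-SVP in the gas phase, came out 6.1 kcal/mol too large.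

Now let us go to each transition state and look at the reacting atoms. One optimised structure shows 2.23 Å for C7-C6 and 2.96 Å for S2-C1 at the transition state of the substituted carbon at sulfur path. The other shows 2.39 Å for C7-C1 and 2.57 Å for S2-C6 at the transition state of the substituted carbon at carbon path. Those are the four contacts that the drawings told us to look for.

Now set the two barriers beside each other once more. In the calculation, the barrier in electronic energy above the separated molecules at ωB97M-V/def2-TZVP//B3LYP-D3(BJ)/def2-SVP in the gas phase of the substituted carbon at carbon path lies 3.1 kcal/mol below that of the substituted carbon at sulfur path. The substituted carbon at carbon path is favoured over the substituted carbon at sulfur path, of the paths computed.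

What, then, separates the two transition states? Start with how far the bonds have come. The bond orders are of Wiberg's kind, in the IAO basis, at B3LYP-D3(BJ)/def2-SVP. Counted that way, the two paths are about the same in the mean share of their change in bond order that the two forming bonds have made and the synchronicity, all at the transition state. The transition state is early in both paths.

Next, look at the two products. The reaction energy in electronic energy between the separate, relaxed molecules of the two sides at ωB97M-V/def2-TZVP//B3LYP-D3(BJ)/def2-SVP in the gas phase on the substituted carbon at sulfur path, -89.5 kcal/mol, and that on the substituted carbon at carbon path, -89.7 kcal/mol, are about the same.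

A final comparison comes from the method behind the geometries, which gives barriers of its own. The barrier in electronic energy above the separated molecules at B3LYP-D3(BJ)/def2-SVP in the gas phase on the substituted carbon at sulfur path, 3.7 kcal/mol, is higher than that on the substituted carbon at carbon path, 1.4 kcal/mol.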